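What happens when this sulfenic acid meets acetylene, and how high is the barrier? Start with the groups on the reacting atoms in `[CH:6]#[CH:9].COc1ccc([S:5][OH:7])cc1>>COc1ccc([S@:5]([CH:9]=[CH2:6])=[O:7])cc1`. The step drawn here, read from left to right, is a syn addition of a sulfenic acid to an alkyne over five centres, giving the vinyl sulfoxide. In the sulfenic acid `COc1ccc([S:5][OH:7])cc1`, the sulfur S5 is bonded to an aromatic ring, which bears a methoxy group para to that sulfur, and to O7, and O7 carries H7. The alkyne `[CH:6]#[CH:9]` is acetylene itself: C6 and C9 are joined by a triple bond, and each carbon bears one hydrogen and no other group. Two bonds form and one breaks. C6-H7 forms and C9-S5 forms, while O7-H7 breaks, so H7 passes from oxygen to carbon. C6-C9, a triple bond in the alkyne, is drawn as a double bond in the product `[CH2:6]=[CH:9][S@:5](=[O:7])c1ccc(OC)cc1`. In that product, C9 bears the sulfur, C6 bears the former H7 at the end of a new vinyl group, and S5 holds O7 by a double bond, as a sulfoxide with a defined configuration drawn at sulfur. Barriers from the separated molecules, in electronic energy, in the gas phase, on geometries optimised at B3LYP-D3(BJ)/def2-SVP. +5.5 kcal/mol: by so much this step's barrier moves from B3LYP-D3(BJ)/def2-SVP, 7.3 kcal/mol, to ωB97M-V/def2-TZVP, 12.8 kcal/mol. Its class, 338 steps computed alike, has a median of +6.1 kcal/mol for that change, with eight of ten from +5.4 kcal/mol to +6.8 kcal/mol: this step lies inside that span. On a next step computed alike the B3LYP-D3(BJ)/def2-SVP barrier and the class's median together estimate the barrier that ωB97M-V/def2-TZVP would give, allowance 0.7 kcal/mol: the sum lay that near in eight of ten or more of the steps counted. Taken as it is, this step's barrier at B3LYP-D3(BJ)/def2-SVP misses the one at ωB97M-V/def2-TZVP by 5.5 kcal/mol; the sum comes to 13.4 kcal/mol with the median, 0.6 kcal/mol away: within the allowance. This step is itself among the 338 steps counted.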